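`O=[C:7]=[CH:5]Cl.C1CC([CH:9]=[O:4])C1>>O=[C:7]1[C@H:5](Cl)[C@@H:9](C2CCC2)[O:4]1`

`O=[C:7]=[CH:5]F.C1CC([CH:9]=[O:4])C1>>O=[C:7]1[C@H:5](F)[C@@H:9](C2CCC2)[O:4]1`

Read from left to right, both reactions drawn here are of one class: each is a [2+2] cycloaddition of a ketene with a carbonyl compound to a beta-lactone.

The single change between the two structures is the halogen on C5: a chlorine atom in the chloro member, a fluorine atom in the fluoro member. In each member that atom and one hydrogen are attached to C5 of a ketene, where C5 is double-bonded to C7 and C7 is double-bonded to an oxygen atom that carries no label. The partner in both is cyclobutanecarbaldehyde, an aldehyde whose carbon C9 bears one hydrogen, is double-bonded to O4 and is joined to a cyclobutane ring. For both members, as drawn, two bonds form, C5-C9 and C7-O4, and no bond breaks outright. C5-C7 drops to a single bond, and C9-O4 drops to a single bond. The varied halogen stands directly on C5, an atom that gains a bond, and its own bond to C5 stays in place. The products are beta-lactones, each with a four-membered ring of O4, C7, C5 and C9. The unlabelled oxygen remains as a carbonyl oxygen on C7, the halogen on C5 and the cyclobutane ring on C9.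

The numbers compared are electronic energies at B3LYP-D3(BJ)/def2-SVP; a barrier means, for both members, the height above the separated molecules; a gap is called only where it is larger than 1.0 kcal/mol; the energies in both media rest on the geometries optimised in the gas phase.

In the gas phase the calculation gives 10.9 kcal/mol for the chloro member and 6.4 kcal/mol for the fluoro member: the two lie 4.5 kcal/mol apart, and the fluoro member has the lower barrier.

In a conductor-like polarizable continuum model of toluene one finds a barrier of 10.1 kcal/mol for the chloro member and of 6.0 kcal/mol for the fluoro member; the gap is 4.1 kcal/mol, and the lower barrier is the fluoro member's.

Set against the gas phase, the conductor-like model of toluene moves the chloro member's barrier by -0.8 kcal/mol and the fluoro member's by -0.4 kcal/mol; the gap between the two, counted as the fluoro member's barrier less the chloro member's, changes from -4.5 kcal/mol to -4.1 kcal/mol, by 0.4 kcal/mol.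

Over 458 counted pairs, made of 356 reactions of this class, the sizes of the moves have these medians: 0.5 kcal/mol for a barrier, 0.3 kcal/mol for a gap; for eight of ten gaps the move is 0.7 kcal/mol or less; where the gap is called in the gas phase, in 335 pairs, the order holds in the conductor-like model of toluene in 318, turns in none and is too close to call in 17; this pair is one of those counted.

For a further pair of this class, the gap in the gas phase stands for the gap in the conductor-like model of toluene, give or take 0.7 kcal/mol in eight cases of ten; a barrier by itself moves by 0.5 kcal/mol in the median, more than a gap (0.3 kcal/mol) but less than twice as far; the 0.7 kcal/mol comes from the spread of the gaps' moves and holds nothing of the error of the continuum model.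

With 0.4 kcal/mol, the move of this pair's gap lies within the 0.7 kcal/mol that eight of ten keep; and the order stands: the lower barrier is the fluoro member's in the gas phase and in the conductor-like model of toluene.

How often such an estimate holds was counted on some computed cases of the class; for further cases it may hold less often.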